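Question: for the hydrogen shift `N#C[C@@H]1N[CH:7]=[N:5][CH2:9]1>>N#C[C@@H]1N[CH+:7][NH:5][CH-:9]1`, how high is the barrier at the level of the geometry, and how does the number move when other levels are put on the same saddle point and minima?

The reactant `N#C[C@@H]1N[CH:7]=[N:5][CH2:9]1` is a ring of five atoms. N5 is joined to C7 by a double bond and to C9 by a single bond. C7 carries one hydrogen and is also bonded to the ring nitrogen that bears a hydrogen of its own. C9 is a methylene carbon, and its other ring neighbour is the stereocentre that holds the cyano group. H9 is a hydrogen on C9, so it sits one atom away from N5.

In the product `N#C[C@@H]1N[CH+:7][NH:5][CH-:9]1` the former H9 stands on N5. C9-H9 breaks and N5-H9 forms in the same step. C9 is drawn with a negative formal charge, C7 with a positive one, and N5-C7 drops to a single bond. At the saddle point the reacting atoms N5, H9 and C9 form a ring of three atoms.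

What does such a shift between neighbouring atoms cost, and where does the product lie against the reactant? On the convention of the energies, barriers are counted from the minimum at the reactant end of the path; unless something else is named they are given in electronic energy, in the gas phase, at B3LYP-D3(BJ)/def2-SVP. For the climb the calculation gives a barrier of 75.9 kcal/mol in electronic energy above the minimum at the reactant end of the path at B3LYP-D3(BJ)/def2-SVP in the gas phase. For the product side it gives a reaction energy of 43.0 kcal/mol in electronic energy between the minima at the two ends of the path at B3LYP-D3(BJ)/def2-SVP in the gas phase.

How do these values move at the other two levels, taken one functional after the other? With the next functional the calculation gives a barrier of 79.2 kcal/mol in electronic energy above the minimum at the reactant end of the path at M06-2X/def2-TZVP//B3LYP-D3(BJ)/def2-SVP in the gas phase. Set against the level of the geometry, going from B3LYP-D3(BJ)/def2-SVP to M06-2X/def2-TZVP//B3LYP-D3(BJ)/def2-SVP, in electronic energy in the gas phase, raises the barrier, counted from the minimum at the reactant end of the path, by 3.3 kcal/mol. The product side comes out as a reaction energy of 46.4 kcal/mol in electronic energy between the minima at the two ends of the path at M06-2X/def2-TZVP//B3LYP-D3(BJ)/def2-SVP in the gas phase.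

The remaining functional is treated the same way, and here the calculation gives a barrier of 79.6 kcal/mol in electronic energy above the minimum at the reactant end of the path at ωB97M-V/def2-TZVP//B3LYP-D3(BJ)/def2-SVP in the gas phase. The product side comes out as a reaction energy of 47.3 kcal/mol in electronic energy between the minima at the two ends of the path at ωB97M-V/def2-TZVP//B3LYP-D3(BJ)/def2-SVP in the gas phase. As for the shift, going from B3LYP-D3(BJ)/def2-SVP to ωB97M-V/def2-TZVP//B3LYP-D3(BJ)/def2-SVP, in electronic energy in the gas phase, raises the barrier, counted from the minimum at the reactant end of the path, by 3.7 kcal/mol.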